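Start with the groups at the reacting atoms in the reaction as drawn, `C[C@]1(C=O)C[C@:5]2(C)[N:4]=[CH:8][C@H:1]1[N:2]=[N:3]2>>C[C@]1(C=O)C[C:5](C)=[N:4][CH:8]=[CH:1]1.[N:2]#[N:3]`: C5 carries a methyl group and is bonded to a methylene group, while C1 carries one hydrogen and is bonded to a ring carbon that bears a methyl group and a formyl group. As drawn, from left to right, this step is a retro-Diels-Alder loss of dinitrogen from the bicyclic adduct of an azine and an alkene. What is the molecule on the left? You are looking at a bicycle, with two bridgehead carbons linked by three bridges of two atoms each. C1 and C5 are those bridgeheads. One bridge is N2 and N3, joined by a double bond; another is C8 and N4, also joined by a double bond; the third is the methylene group and the substituted ring carbon. C8 carries one hydrogen. What do you find on the right? Two molecules: dinitrogen, and a six-membered ring holding one nitrogen atom. Which bonds are gone? C5-N3 breaks and N2-C1 breaks. Which bonds are new? No new pair of atoms is joined; you read the change in the bond types. N3-N2 is a triple bond on the right. C5-N4 rises to a double bond, C1-C8 rises to a double bond, and C8-N4 drops to a single bond. One set of geometries, optimised at B3LYP-D3(BJ)/def2-SVP, serves both levels; all energies are electronic energies in the gas phase; by reaction energy is meant the difference between the separate, relaxed molecules of the two sides. The reaction energy of this step is -34.1 kcal/mol at B3LYP-D3(BJ)/def2-SVP, -37.2 kcal/mol at ωB97M-V/def2-TZVP, a shift of -3.1 kcal/mol. Over 538 counted steps of this class, the same change of level shifts the reaction energy by -3.1 kcal/mol in the median, by -3.6 kcal/mol to -2.4 kcal/mol in eight of ten; this step is among those counted and lies inside that span. With a further step of this class in hand, take 3.1 kcal/mol off the value at B3LYP-D3(BJ)/def2-SVP, and the result estimates its reaction energy at ωB97M-V/def2-TZVP, usually to within 0.7 kcal/mol (how far the span above reaches from its median); that margin is on the change of level alone. Worked on this step, -34.1 kcal/mol less 3.1 kcal/mol makes -37.2 kcal/mol: the value at ωB97M-V/def2-TZVP, to the tenth.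

How often such an estimate holds was counted on some computed cases of the class; for further cases it may hold less often.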